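In `CC(=O)N[C@@]1(C)C[C@@H:5]2[N:2]=[N:1][C@@:9]1(C)[N:8]=[N:6]2>>CC(=O)N[C@@]1(C)C[CH:5]=[N:2][N:1]=[C:9]1C.[N:6]#[N:8]`, which bonds have to break, and what barrier does the step have in two kinds of calculation?

The two bonds that have to break are C9-N8 and N6-C5. The step drawn here, read from left to right, is a retro-Diels-Alder loss of dinitrogen from the bicyclic adduct of an azine and an alkene. The reactant, `CC(=O)N[C@@]1(C)C[C@H:5]2[N:6]=[N:8][C@:9]1(C)[N:1]=[N:2]2`, is a bicycle with C5 and C9 as its bridgeheads. Three two-atom bridges join them. One bridge is N2 and N1, joined by a double bond. A second is N8 and N6, also joined by a double bond. The third is a carbon pair: a methylene group on C5 and a quaternary carbon on C9, and that quaternary carbon bears a methyl group and an acetamido group. With C9-N8 and N6-C5 broken, N8 and N6 leave as dinitrogen, `[N:6]#[N:8]`, and N8-N6 is a triple bond. The organic product is `CC(=O)N[C@@]1(C)C[CH:5]=[N:2][N:1]=[C:9]1C`, a six-membered ring. In it, C5-N2 rises to a double bond, and C5 bears one hydrogen. C9-N1 rises to a double bond, and C9 bears a methyl group. N2-N1 drops to a single bond.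

Barriers from the reactant at its lowest located minimum, in electronic energy, in the gas phase, on geometries optimised at B3LYP-D3(BJ)/def2-SVP. The barrier of this step: 9.5 kcal/mol at B3LYP/def2-SVP; 9.8 kcal/mol at B3LYP-D3(BJ)/def2-SVP; the move, +0.3 kcal/mol. For that change the class's median is +0.3 kcal/mol over 376 steps computed alike; eight of ten lie between +0.1 kcal/mol and +0.6 kcal/mol; this step lies inside that span. A small median move, +0.3 kcal/mol: the allowance is what to mind; for a next step computed alike expect the barrier at B3LYP-D3(BJ)/def2-SVP within 0.3 kcal/mol of its barrier at B3LYP/def2-SVP plus the class's median: of the steps counted, eight of ten or more bear that out. With nothing added this step's barriers at B3LYP/def2-SVP and at B3LYP-D3(BJ)/def2-SVP lie 0.3 kcal/mol apart; once the median is added the distance is 0.0 kcal/mol (the sum: 9.8 kcal/mol): within the allowance. This step is not among the 376 steps counted.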